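Two dienes meet the same aldehyde, `[O:2]=[CH:4]c1ccccc1Cl`, in which C4 carries the chlorophenyl ring and O2 is the carbonyl oxygen. One diene is `O=C[C:8]([CH:5]=[CH2:1])=[CH2:9]`, the other `Br[C:8]([CH:5]=[CH2:1])=[CH2:9]`. Each has its varied group on C8: a formyl group in the first, a bromine in the second. Neither new bond ends on C8, and the group sits next to C9, an atom that bonds to O2. The formyl member, as drawn, runs `O=C[C:8]([CH:5]=[CH2:1])=[CH2:9].Clc1ccccc1[CH:4]=[O:2]>>O=C[C:8]1=[CH:5][CH2:1][C@@H:4](c2ccccc2Cl)[O:2][CH2:9]1`. C1-C4 forms and C9-O2 forms, closing a six-membered ring that holds O2. C5-C8 rises to a double bond. C1-C5, C8-C9 and C4-O2 each drop to a single bond.

What should the group on C8 do to the barrier? The forecaster reasoned that the aldehyde carbonyl would be a reluctant partner and that the reaction would depend on the diene being able to donate. Bromine at C8 was thought to leave the diene much of its donating character. A formyl group in conjugation with the diene should drain it instead. The forecaster argued that the preferences of the two partners would also work against each other in the formyl pair, which is mistaken as to orientation: the formyl group makes C9 electrophilic, a match for the nucleophilic O2. The forecaster expected the bromo member to have the lower barrier by a clear margin.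

Here the level is ωB97M-V/def2-TZVP//B3LYP-D3(BJ)/def2-SVP in the gas phase, energies are told in electronic energy and a barrier is measured from the separated molecules, save where something else is named. The members are compared by their exo transition states, and the endo ones are left out. As to the order of the two members, the blind forecast that the bromo member would have the lower barrier does not hold: the barrier in electronic energy above the separated molecules at ωB97M-V/def2-TZVP//B3LYP-D3(BJ)/def2-SVP in the gas phase for the bromo member, 26.2 kcal/mol, is higher than that for the formyl member, 21.5 kcal/mol. The barrier in electronic energy above the separated molecules at ωB97M-V/def2-TZVP//B3LYP-D3(BJ)/def2-SVP in the gas phase of the formyl member lies 4.7 kcal/mol below that of the bromo member. On the size of the difference, the blind forecast of 4.0 kcal/mol for the gap by which the bromo member would lie below the other, both barriers taken in electronic energy above the separated molecules at ωB97M-V/def2-TZVP//B3LYP-D3(BJ)/def2-SVP in the gas phase, came out 8.7 kcal/mol too large.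

What do the two transition states look like? By bond order is meant the Wiberg bond order in the IAO basis, at B3LYP-D3(BJ)/def2-SVP. The group stands next to C9. The next bond to ask about is C9-O2, and then C1-C4, with C1 at the other end of the diene. How far has each of them come? The two members are about the same in the mean share of their change in bond order that the two forming bonds have made, the share of its change in bond order that C1-C4 has made and the share of its change in bond order that C9-O2 has made, all at the transition state. Within the bromo member, C9-O2 and C1-C4 are about equally far along at the transition state of the bromo member.

How evenly do the forming bonds change? The synchronicity at the transition state of the bromo member, 0.97, is larger than that at the transition state of the formyl member, 0.87. And where on the path do the two saddle points stand? The transition state is central in both members.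

Where does the step end? It ends in the ring products `O=CC1=CC[C@@H](c2ccccc2Cl)OC1` and `Clc1ccccc1[C@@H]1CC=C(Br)CO1`, and the reaction energy in electronic energy between the separate, relaxed molecules of the two sides at ωB97M-V/def2-TZVP//B3LYP-D3(BJ)/def2-SVP in the gas phase for the bromo member, -27.6 kcal/mol, is higher than that for the formyl member, -30.5 kcal/mol.

Back at the barriers, the barrier in electronic energy above the separated molecules at B3LYP-D3(BJ)/def2-SVP in the gas phase for the bromo member, 20.6 kcal/mol, is higher than that for the formyl member, 15.8 kcal/mol.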